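Which bonds change when this alkene meets this peracid, in what sequence, and how high is the climb?

Let us take it slowly and begin with the drawing: `C/[CH:10]=[CH:4]\c1cccc(Cl)c1.C[C:6](=[O:8])[O:1][OH:5]>>C[C@@H:10]1[C@H:4](c2cccc(Cl)c2)[O:5]1.C[C:6]([OH:8])=[O:1]`. On the left, C10 carries a methyl group and C4 carries a benzene ring with a chlorine in the meta position, and these two carbons share the double bond. In the second molecule, O5 is bonded to H5 and to O1, and O1 is bonded to C6, which also holds O8 as a carbonyl oxygen and carries a methyl group. Now compare the two sides. O5 ends up bonded to both C10 and C4: C10-O5 and C4-O5 form. O5-O1 breaks, O5-H5 breaks, and H5-O8 forms. C10-C4 drops to a single bond, C6-O8 drops to a single bond and O1-C6 rises to a double bond.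

The step drawn here, read from left to right, is an epoxidation of an alkene by a peracid (the Prilezhaev reaction).

Before any number, here is what a forecaster expected from these structures alone. The forecaster reasoned that all these changes would be coupled in one cyclic arrangement with a single transition state and no intermediate, and it expected the path to run in one stage. The aryl group and its chlorine should withdraw some electron density from the double bond, and the forecaster expected a barrier above that of a simple trialkyl alkene and below that of an electron-poor one. The forecaster reasoned that O5-O1 would already be stretched while the new carbon-oxygen bonds were still long, so that O5-O1 would change before C10-O5. The forecaster judged the transition state to be early because the new bonds should still be long there and the step should release energy.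

Now to the calculation. Unless the sentence names something else, read every energy as electronic energy at B3LYP-D3(BJ)/def2-SVP in the gas phase and every barrier as measured from the complex of the two partners. The bond orders are of Wiberg's kind, in the IAO basis.

Take O5 and its bonds to C10, C4, H5 and O1. 2% of the way along the stretch of the path in which the bonds change, the electronic energy at B3LYP-D3(BJ)/def2-SVP in the gas phase lies 12.0 kcal/mol above the complex of the two partners; C10-O5 measures 2.35 Å (bond order 0.06), C4-O5 measures 2.52 Å (0.05), H5-O8 measures 1.72 Å (0.11), O5-H5 measures 0.99 Å (0.74), O5-O1 measures 1.48 Å (0.91).

Where does the transition state lie? 38% of the stretch of the path in which the bonds change lies before the transition state. How high does it stand? The calculation gives a barrier of 30.1 kcal/mol at ωB97M-V/def2-TZVP//B3LYP-D3(BJ)/def2-SVP in the gas phase, in electronic energy, above the complex of the two partners. On the path itself the climb comes out as a barrier of 21.6 kcal/mol at B3LYP-D3(BJ)/def2-SVP in the gas phase, in electronic energy, above the complex of the two partners. The blind forecast of 14.0 kcal/mol for the barrier in electronic energy above the complex of the two partners at B3LYP-D3(BJ)/def2-SVP in the gas phase came out 7.6 kcal/mol too low.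

How far have the bonds moved at that point? The blind forecast that the transition state would be early holds: at the transition state the several forming and breaking bonds stand, on average, at 28% of their change in bond order; under 40% counts as early and over 60% as late, so it is early; the per cent of the stretch measures something else, the place on the way.

In what sequence do they change? Along the path O5-H5 lags behind O5-O1, and along the path C10-O5 changes before H5-O8. For O5-O1 set against C10-O5, the blind forecast that O5-O1 would change before C10-O5 along the path stays open: the calculation does not settle it. And the shape of the path? The forecast that the path would run in one stage holds: along the path the bonds change in one stage.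

Turn now to H5, O8 and O1 once more. 97% of the way along the stretch of the path in which the bonds change, the electronic energy at B3LYP-D3(BJ)/def2-SVP in the gas phase lies 21.9 kcal/mol below the complex of the two partners; C10-O5 measures 1.45 Å (bond order 0.91), C4-O5 measures 1.75 Å (0.76), H5-O8 measures 1.00 Å (0.70), O5-H5 measures 1.60 Å (0.16), O5-O1 measures 2.32 Å (0.03). The point at 97% of that stretch is not the path's end: its energy stands 30.8 kcal/mol above the minimum at the product end of the path. The step has a reaction energy of -52.7 kcal/mol at B3LYP-D3(BJ)/def2-SVP in the gas phase, in electronic energy, between the minima at the two ends of the path.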